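The step as drawn is `Cl[C:1]#[N+:2][O-:3].C[C@H](Br)[CH:4]=[O:9]>>C[C@H](Br)[C@@H:4]1[O:3][N:2]=[C:1](Cl)[O:9]1`. The step drawn here, read from left to right, is a 1,3-dipolar cycloaddition of a nitrile oxide to a carbonyl group. C1-O9 and O3-C4 have to be made: these two bonds are new on the product side. C1-N2, a triple bond in the nitrile oxide, is a double bond in the product, and O9-C4 drops to a single bond. The nitrile oxide carries chlorine on C1, a formal positive charge on N2 and a formal negative charge on O3. The second reactant is an aldehyde: C4 bears one hydrogen and is joined to a carbon holding bromine, a methyl group and a hydrogen, with its configuration drawn. The product is an uncharged five-membered ring of two oxygen atoms, one nitrogen atom and two carbon atoms. In this ring, C1 is bonded to chlorine, N2 and O9, and C4 to hydrogen, O3, O9 and the bromine-bearing carbon; C4 is drawn as a stereocentre of defined configuration. The energies are electronic, in the gas phase; both levels are run on one set of geometries, from B3LYP-D3(BJ)/def2-SVP; each reaction energy is taken between the separate, relaxed molecules of the two sides. For this step the calculation gives a reaction energy of -46.4 kcal/mol at M06-2X/def2-TZVP and of -49.0 kcal/mol at ωB97M-V/def2-TZVP; the shift is -2.6 kcal/mol. Over 73 counted steps of this class, the median shift is -2.1 kcal/mol, with eight of ten between -2.7 kcal/mol and -1.2 kcal/mol; among those counted, this step lies inside that span. As to a further step of the class, take 2.1 kcal/mol off its reaction energy at M06-2X/def2-TZVP to estimate the one at ωB97M-V/def2-TZVP, with a margin of 0.9 kcal/mol (how far that span reaches from its median); it is the shift's spread that the margin measures: how near either level comes to the true value is another matter. Worked on this step, -46.4 kcal/mol less 2.1 kcal/mol makes -48.5 kcal/mol, against -49.0 kcal/mol at ωB97M-V/def2-TZVP; the two values lie 0.5 kcal/mol apart, inside the margin.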